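`COC(=O)[C:9]1=[C:10](c2ccccc2F)[N:1](C)[C:7](=[O:8])[C:4]1=[O:6]>>COC(=O)[C:9](/[C:10](c1ccccc1F)=[N:1]/C)=[C:4]=[O:6].[C-:7]#[O+:8]`

`COC(=O)[C:9]1=[C:10](N(C)C(C)=O)[N:1](C)[C:7](=[O:8])[C:4]1=[O:6]>>COC(=O)[C:9](/[C:10](N(C)C(C)=O)=[N:1]/C)=[C:4]=[O:6].[C-:7]#[O+:8]`

The pair shown is made of two reactions of a single class: each time, from left to right as drawn, a loss of carbon monoxide from a pyrrole-2,3-dione to an imidoylketene.

The one change between the two drawings is the group on C10: 2-fluorophenyl in the 2-fluorophenyl member, acetyl(methyl)amino in the acetyl(methyl)amino member. The bond to C10 runs from a ring carbon of the aryl group in the 2-fluorophenyl member and from the amide nitrogen in the acetyl(methyl)amino member.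

Left-hand side of each reaction: a single molecule, a five-membered ring of N1, C7, C4, C9 and C10, with a methyl group on N1, a methyl ester on C9, O8 on C7 and O6 on C4. Right-hand side: two molecules, carbon monoxide made of C7 and O8, and an open chain holding the remaining atoms.

Two ring bonds are gone, N1-C7 and C7-C4. N1-C10 rises to a double bond. C4-C9 rises to a double bond, which leaves C4 with double bonds to both C9 and O6 in the chain. C9-C10 drops to a single bond. C7-O8 rises to a triple bond.

So C10 is itself an atom whose bonds change, and the changed group sits directly on it on both sides: on a ring atom on the left, on a chain atom on the right. On the left-hand side, C4 and C7 each lie two bonds from C10.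

Which member has the lower, that is the more negative, reaction energy is said only for differences above 1.0 kcal/mol; right-hand side less left-hand side, taken between the separate, relaxed molecules of the two sides: that is either member's reaction energy; the four numbers rest on the structures optimised at B3LYP-D3(BJ)/def2-SVP, on which the harmonic frequencies are computed at the same level; the level B3LYP-D3(BJ)/def2-SVP and the gas phase are common to the four reaction energies; the conditions behind a free energy are an ideal gas at 1 atm for each molecule, and 298.15 K; two product molecules have more free motion than the one reactant had, and only the free energy counts that gain of entropy.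

For the reaction energy in electronic energy the calculation returns 39.1 kcal/mol for the 2-fluorophenyl member and 37.0 kcal/mol for the acetyl(methyl)amino member: a difference of 2.1 kcal/mol, and the acetyl(methyl)amino member lies lower.

The reaction energies in free energy are 22.8 kcal/mol (the 2-fluorophenyl member) and 19.6 kcal/mol (the acetyl(methyl)amino member); the two differ by 3.2 kcal/mol, with the acetyl(methyl)amino member the lower.

The difference, the acetyl(methyl)amino member's reaction energy less the 2-fluorophenyl member's, is itself a reaction energy: that of a formal exchange, the acetyl(methyl)amino member's reaction run forwards and the 2-fluorophenyl member's run backwards.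

The shifts from electronic energy to free energy are -16.3 kcal/mol (the 2-fluorophenyl member) and -17.4 kcal/mol (the acetyl(methyl)amino member); the difference reads -2.1 kcal/mol in electronic energy and -3.2 kcal/mol in free energy and so changes by 1.1 kcal/mol.

From 158 reactions of this class 252 pairs were formed and counted: a pair's difference changes by a median of 0.4 kcal/mol, against 16.5 kcal/mol for a reaction energy alone, both as sizes; in eight pairs out of ten the change is 0.9 kcal/mol or less; 196 pairs can be ranked in electronic energy, and in free energy the ranking is unchanged in 190, reversed in none and lost, as too close, in 6; the pairs counted for the class include this pair.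

If a further pair from the class is to be judged, take the difference as it stands in electronic energy and use that value in free energy: eight pairs out of ten stay within 0.9 kcal/mol; of the 196 ranked pairs the ranking survives in 190; for a single reaction energy the median shift is 16.5 kcal/mol: at least twice a difference's 0.4 kcal/mol; whether the harmonic treatment is right in itself, these counts do not say.

The rule, applied to this pair, misses by 1.1 kcal/mol, outside the 0.9 kcal/mol allowed; and the acetyl(methyl)amino member keeps the lower reaction energy from electronic energy to free energy.

How often such an estimate holds was counted on some computed cases of the class; for further cases it may hold less often.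

On the same geometries the more reliable ωB97M-V/def2-TZVP gives electronic reaction energies of +28.4 kcal/mol for the 2-fluorophenyl member and +27.5 kcal/mol for the acetyl(methyl)amino member. By those values the two reaction energies are too close to rank.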